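The forecaster saw the two structures, the bonds that change, the level and the medium, and it saw no number of the calculation. It had no barrier, no length and no bond order to lean on. The step it looked at is drawn as `[CH2:1]=[NH+:8][CH2-:7].C[C:5]#[C:6]C1CCC1>>C[C:5]1=[C:6](C2CCC2)[CH2:7][NH:8][CH2:1]1`.

The step drawn here, read from left to right, is a 1,3-dipolar cycloaddition of an azomethine ylide to an alkyne.

Partner A is `[CH2:1]=[NH+:8][CH2-:7]`, which bears C1, C7 and N8, and partner B is `C[C:5]#[C:6]C1CCC1`, which bears C5 and C6. What do the drawings show? Partner A is a chain of three heavy atoms, C1, N8 and C7. C1 is joined to N8 by a double bond, N8 carries a formal positive charge and C7 carries a formal negative charge. Partner B has a triple bond between C5 and C6, with a methyl group attached to C5 and a cyclobutyl group attached to C6. In the product, C1-C5 forms and C7-C6 forms, so two bonds form and a ring of five atoms closes. That ring holds a double bond between C5 and C6, and C1 and C7 are each joined to N8 by a single bond.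

How high should the barrier be? The forecaster reasoned that nothing on partner A would lower its highest occupied orbital. It thought partner A should therefore be very reactive even toward an alkyne with only alkyl groups. It expected the electronic barrier to be small. It argued that joining two free molecules into one would cost much translational and rotational entropy. It concluded that this loss would dominate the free-energy barrier.

What should the transition state look like? The forecaster reasoned that a strongly exergonic step under orbital control would place the transition state early. It pictured long forming bonds.

And which forming bond should be the shorter? The forecaster reasoned that the two carbon ends of partner A were identical, so any difference would have to come from the alkyne substituents. It judged the cyclobutyl group on C6 to be larger than the methyl group on C5 and slightly more electron-releasing. It expected C1-C5 to be the shorter of the two forming bonds, and it expected C7-C6 to be the longer.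

Now the calculation, and first the height of the barrier. What follows is free energy (low modes after Grimme, 1 atm) at ωB97M-V/def2-TZVP on geometries from B3LYP-D3(BJ)/def2-SVP in the gas phase, with each barrier counted from the separated molecules, wherever nothing else is named. In the calculation the step has a 17.9 kcal/mol barrier in free energy (low modes after Grimme, 1 atm) above the separated molecules at ωB97M-V/def2-TZVP//B3LYP-D3(BJ)/def2-SVP in the gas phase. The blind forecast of 19.0 kcal/mol for the barrier in free energy (low modes after Grimme, 1 atm) above the separated molecules at ωB97M-V/def2-TZVP//B3LYP-D3(BJ)/def2-SVP in the gas phase came out 1.1 kcal/mol too high, which counts as a hit.

What lies between the two ends of the step? Across it the calculation has a reaction energy that comes to -65.8 kcal/mol in free energy (low modes after Grimme, 1 atm) between the separate, relaxed molecules of the two sides at ωB97M-V/def2-TZVP//B3LYP-D3(BJ)/def2-SVP in the gas phase.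

What does distortion cost each partner at the saddle point? The electronic distortion energy of partner A at B3LYP-D3(BJ)/def2-SVP in the gas phase, 5.3 kcal/mol, is smaller than that of partner B, 7.9 kcal/mol. Beside these stands an electronic interaction energy of -11.3 kcal/mol between the two distorted partners at the transition state at B3LYP-D3(BJ)/def2-SVP in the gas phase.

How long are the forming bonds there? The optimised structure has C1-C5 measuring 2.48 Å at the transition state. The forecast of 2.32 Å for C1-C5 came out 0.16 Å too short. The other forming bond appears as C7-C6 measuring 2.50 Å. The forecast of 2.42 Å for C7-C6 came out 0.08 Å too short, which counts as a hit. Side by side, C1-C5 at the transition state, 2.48 Å, and C7-C6, 2.50 Å, are about the same. The finished ring has C1-C5 measuring 1.52 Å at the product end of the path and C7-C6 measuring 1.52 Å.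

How does the path get from one end to the other? The path runs in one stage. Its saddle point has a single imaginary frequency of 291i cm-1. Of the stretching of the two forming bonds in the imaginary mode, C1-C5 makes up 55%.

The last question needs a measure of bonding. The bond orders are of Wiberg's kind, in the IAO basis and the charges are IAO charges, at B3LYP-D3(BJ)/def2-SVP. How far have the bonds come at the saddle point? The bond order of C1-C5 at the transition state, 0.21, and that of C7-C6, 0.20, are about the same. Within the partners the structure shows C1-N8 with a bond order of 1.35 at the transition state, N8-C7 with a bond order of 1.35 and C5-C6 with a bond order of 2.56. On average the two forming bonds stand at 20% of their change in bond order. The structure has a synchronicity of 0.99 at the transition state, and C1-C5 and C7-C6 are about equally far along at the transition state. As for the place on the path, the blind forecast that the transition state would be early holds: this is an early transition state.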